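`CC(C)(C)OC(=O)[C:3]#[C:1][CH2:4][O:9][CH:6]=[CH2:5]`

The ring in which the bonds change consists, at the saddle point, of six atoms, C3, C1, C4, O9, C6 and C5, the labelled atoms of the reaction `CC(C)(C)OC(=O)[C:3]#[C:1][CH2:4][O:9][CH:6]=[CH2:5]>>CC(C)(C)OC(=O)[C:3]([CH2:5][CH:6]=[O:9])=[C:1]=[CH2:4]`. Read from the left-hand side, the reactant is an open chain. A tert-butyl ester group stands on C3, C3 is triply bonded to C1, C1 carries the methylene carbon C4, C4 is bonded to the ether oxygen O9, and O9 carries a vinyl group whose inner carbon is C6 and whose terminal methylene carbon is C5. The carbons C3 and C5 share no bond in the reactant; the path between them runs through C1, C4, O9 and C6. On the right-hand side, C3 carries C5, C5 carries C6, and C6 is an aldehyde carbon doubly bonded to O9. O9 and C4 share no bond on this side. That leaves C4 as a terminal methylene group doubly bonded to C1, and C1 doubly bonded to C3, so the product is an allene whose central carbon is C1. The ester group stays on C3 on both sides. Counted bond by bond, one bond forms and one breaks: C5-C3 forms and O9-C4 breaks. Four bonds change their order: C6-O9 rises to a double bond, C4-C1 rises to a double bond, C5-C6 drops to a single bond and C1-C3 drops to a double bond. Every link between neighbours in the sequence C3, C1, C4, O9, C6, C5 is among these six changes. Neither side bears a formal charge, and nothing enters or leaves: one molecule rearranges into an isomer. How high the barrier is can be read from neither drawing, and for that the step needs a calculation. Energies are electronic, at B3LYP-D3(BJ)/def2-SVP; the barrier is counted from the minimum at the reactant end of the path; each number in a solvent rests on single points at the gas-phase geometries and is set against the gas phase; 0.5 kcal/mol or less counts as about the same. The calculation gives this rearrangement a barrier of 26.9 kcal/mol in the gas phase. For acetonitrile, the conductor-like model lowers the barrier by 0.2 kcal/mol; SMD lowers it by 0.2 kcal/mol: both count as about the same as in the gas phase. For toluene, the conductor-like model lowers the barrier by 0.1 kcal/mol; SMD lowers it by 0.1 kcal/mol: both count as about the same as in the gas phase. Acetonitrile and toluene leave the barrier about where the other does, 0.1 kcal/mol apart, both in the conductor-like model. Charges are IAO charges. The labelled atoms are, as drawn, the six atoms C3, C1, C4, O9, C6 and C5, and at them C5-C3 forms, O9-C4 breaks, C6-O9 rises to a double bond, C4-C1 rises to a double bond, C5-C6 drops to a single bond and C1-C3 drops to a double bond. At the transition state the labelled atoms bear 0.15 e more charge, signs aside, than at the reactant end of the path. Take 100 steps computed alike whose labelled atoms bear over 0.10 e more charge, signs aside, at the transition state: acetonitrile in the conductor-like model lowers the barrier in 64 of them, leaves it about the same in 21 and raises it in 15; this step is among the 21 with about the same barrier; in SMD acetonitrile leaves this step's barrier about the same.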